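`F[C:4]([CH:6]=[CH2:9])=[CH2:3].C1CC1[CH:5]=[O:2]>>F[C:4]1=[CH:6][CH2:9][C@H:5](C2CC2)[O:2][CH2:3]1`

`C[C:4]([CH:6]=[CH2:9])=[CH2:3].C1CC1[CH:5]=[O:2]>>C[C:4]1=[CH:6][CH2:9][C@@H:5](C2CC2)[O:2][CH2:3]1`

As drawn, from left to right, either reaction is a hetero-Diels-Alder reaction of a diene with a heterodienophile.

Both reactions share the heterodienophile, cyclopropanecarbaldehyde, whose carbonyl carbon C5 carries the cyclopropyl ring and is double-bonded to O2. They also share the butadiene skeleton, with C3 and C9 as its two terminal methylene carbons and C4 and C6 as its two inner carbons. Two bonds form in each reaction: C9-C5 joins one diene terminus to the carbonyl carbon, and C3-O2 joins the other terminus to the carbonyl oxygen. No pair of bonded atoms comes apart. C5-O2 drops to a single bond, as do C9-C6 and C4-C3, and C6-C4 rises to a double bond. The one group that is changed stands on C4: a fluorine atom in the fluoro member, a methyl group in the methyl member. C4 belongs to neither new bond, but it is an atom of the reacting diene and is bonded directly to C3, one end of the new C3-O2 bond. Each product is a six-membered ring of five carbons and one oxygen, running C3, O2, C5, C9, C6, C4, with the cyclopropyl ring on C5 and the changed group on the ring carbon C4.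

The two barriers have the same kind of zero: the separated molecules; the numbers compared are electronic energies in the gas phase; no lower barrier is named where the two lie within 1.0 kcal/mol; the energies at both levels rest on the geometries optimised at B3LYP-D3(BJ)/def2-SVP.

At B3LYP-D3(BJ)/def2-SVP, the fluoro member has a barrier of 28.6 kcal/mol and the methyl member one of 26.3 kcal/mol; between the two lies a gap of 2.3 kcal/mol, the methyl member being the lower.

The fluoro member's barrier stands at 31.2 kcal/mol and the methyl member's at 29.4 kcal/mol at B3LYP-D3(BJ)/def2-TZVP; the gap is 1.8 kcal/mol, and the lower barrier is the methyl member's.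

Going from B3LYP-D3(BJ)/def2-SVP to B3LYP-D3(BJ)/def2-TZVP, the barrier of the fluoro member moves by +2.6 kcal/mol, that of the methyl member by +3.1 kcal/mol; with its sign, as the methyl member's barrier less the fluoro member's, the gap reads -2.3 kcal/mol and then -1.8 kcal/mol: a move of 0.5 kcal/mol.

For the 509 pairs counted in this class, which 516 reactions make up, a barrier's move has a median size of 3.8 kcal/mol, a gap's move one of 0.3 kcal/mol, and eight of ten gaps move by no more than 0.9 kcal/mol; where the gap is called at B3LYP-D3(BJ)/def2-SVP, in 357 pairs, the order holds at B3LYP-D3(BJ)/def2-TZVP in 334, turns in 1 and is too close to call in 22; the count takes in this pair too.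

For a further pair of this class, the gap at B3LYP-D3(BJ)/def2-SVP carries over to B3LYP-D3(BJ)/def2-TZVP as it is, within 0.9 kcal/mol in eight cases of ten; a barrier by itself moves by 3.8 kcal/mol in the median, at least twice as far as a gap (0.3 kcal/mol); none of these numbers says how accurate either level is.

Here the gap moves by 0.5 kcal/mol, which is within the allowance of 0.9 kcal/mol; the pair's order holds: the methyl member has the lower barrier at B3LYP-D3(BJ)/def2-SVP and at B3LYP-D3(BJ)/def2-TZVP.

How often such an estimate holds was counted on some computed cases of the class; for further cases it may hold less often.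

The members are compared by their exo transition states, and the endo ones are left out.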